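`CS/[CH:8]=[CH:5]/C.C[C:10](=[O:7])[O:2][OH:1]>>CS[C@@H:8]1[C@@H:5](C)[O:1]1.C[C:10]([OH:7])=[O:2]`

Has the oxygen-oxygen bond of the peracid come furthest at the transition state, or the bond of its hydroxyl oxygen to hydrogen?

A propenyl methyl sulfide meets peracetic acid; an epoxide and acetic acid are drawn as products. C5-O1, C8-O1 and H1-O7 form; O1-H1 and O1-O2 break.

The alkene is `CS/[CH:8]=[CH:5]/C` and the peracid is `C[C:10](=[O:7])[O:2][OH:1]`; the epoxide is `CS[C@@H:8]1[C@@H:5](C)[O:1]1` and the acid is `C[C:10]([OH:7])=[O:2]`. For these molecules, at either end of the path the molecules lie side by side in one complex.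

Reactant end of the path, transition state, product end: in that order, the Wiberg orders (IAO basis, at B3LYP-D3(BJ)/def2-SVP) of the bonds that change: C5-O1 0.01, 0.33, 0.89; C8-O1 0.01, 0.14, 0.90; H1-O7 0.05, 0.12, 0.73; O1-H1 0.77, 0.75, 0.12; O1-O2 0.97, 0.53, 0.00; O2-C10 1.11, 1.31, 1.74; C5-C8 1.82, 1.50, 0.98; C10-O7 1.74, 1.59, 1.14.

O1-O2 is the peroxide bond, joining the hydroxyl oxygen to the oxygen that sits on the acetyl carbon, and O1-H1 is the bond of that hydroxyl group. In the calculation, of the bonds that form or break, O1-O2, which breaks, has come furthest at the transition state, 45% of its change in bond order, and O1-H1, which breaks, least, 4%.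

The IAO charges on the named atoms, at B3LYP-D3(BJ)/def2-SVP, in e, again at the reactant end of the path, the transition state and the product end: C5 -0.17, -0.06, 0.08; C8 -0.27, -0.22, -0.03; O1 -0.33, -0.39, -0.40; H1 0.35, 0.34, 0.34; O2 -0.15, -0.32, -0.49; C10 0.52, 0.52, 0.53; O7 -0.46, -0.53, -0.48.

O2 is the peroxide oxygen bound to the carbonyl carbon C10; in the drawn product it is the carbonyl oxygen of acetic acid. The computed charges show that among the named atoms O2 has become more negative by 0.17 e on the way to the transition state, more than any other.

C5 is the alkene carbon that bears the methyl group, the neighbour of the carbon that bears the methylthio group. Here on the way to the transition state C5 has become more positive by 0.11 e: the largest such shift among the named atoms.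

By the transition state about half of the shift in charge on the named atoms has taken place.

Added up over the changing bonds that end at one atom, the Wiberg orders at the reactant end of the path, at the transition state and at the product end come to: O2 (O1-O2 and O2-C10): 2.08, 1.84, 1.74, at the transition state neither lowest nor highest by as much as 0.10; C5 (C5-O1 and C5-C8): 1.83, 1.83, 1.87, the same within 0.10 at all three.

For the passage of the oxygen atom O1 to the alkene, the calculation gives a 20.3 kcal/mol barrier in electronic energy above the separated molecules at ωB97M-V/def2-TZVP//B3LYP-D3(BJ)/def2-SVP in the gas phase.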